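`CO[C:1]1=[C:6](C)[CH2:5][S:8](=O)(=O)[CH2:9]1>>CO[C:1]([C:6](C)=[CH2:5])=[CH2:9].O=[S:8]=O`

`COC[C:1]1=[C:6](C)[CH2:5][S:8](=O)(=O)[CH2:9]1>>COC[C:1]([C:6](C)=[CH2:5])=[CH2:9].O=[S:8]=O`

The pair shown is made of two reactions of a single class: from left to right as drawn, a cheletropic loss of sulfur dioxide from a 3-sulfolene to a diene each time.

The two structures differ in one group, the group on C1: a methoxy group in the methoxy member, a methoxymethyl group in the methoxymethyl member. On the left-hand side of each reaction stands one molecule, a five-membered ring that holds one sulfur atom with two oxygens on it and one carbon-carbon double bond. In that ring S8 is bonded to C5 and to C9, and the double bond joins C1 to C6. On the right-hand side stand two molecules: sulfur dioxide, which holds S8, and an open-chain diene with the carbon sequence C5, C6, C1, C9. The bonds C5-S8 and C9-S8 are gone. C5-C6 rises to a double bond, C1-C9 rises to a double bond, and C6-C1 drops to a single bond. The changed group sits on C1 on both sides, and C1 is itself an atom whose bonds change. In the methoxy member the oxygen of the group is the atom bonded to C1. In the methoxymethyl member a methylene carbon of the group is bonded to C1, and the oxygen stands on that carbon.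

Lower means further towards the negative; at 1.0 kcal/mol or less apart, two reaction energies are too close to call; neither the kind of energy nor the level changes: each number is an electronic reaction energy at B3LYP-D3(BJ)/def2-SVP; both reaction energies are defined alike: the difference between the separate, relaxed molecules of the two sides, with the left-hand side subtracted; reactants and products keep their gas-phase structures, and the solvent model is applied to these in a single-point calculation.

In the gas phase the methoxy member shows a reaction energy of 5.0 kcal/mol, the methoxymethyl member one of 11.3 kcal/mol: a difference of 6.3 kcal/mol, and the methoxy member lies lower.

The methoxy member's reaction energy in a conductor-like polarizable continuum model of acetonitrile amounts to 8.5 kcal/mol, the methoxymethyl member's to 15.2 kcal/mol, so that the methoxy member lies 6.7 kcal/mol lower.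

The difference, the methoxymethyl member's reaction energy less the methoxy member's, is what a formal exchange would cost or give: the methoxymethyl member's reaction forwards together with the methoxy member's backwards.

Putting the conductor-like model of acetonitrile in place of the gas phase shifts the methoxy member's reaction energy by +3.5 kcal/mol and the methoxymethyl member's by +3.9 kcal/mol; with its sign, the difference is +6.3 kcal/mol before and +6.7 kcal/mol after the change, 0.4 kcal/mol apart.

For 365 pairs from 285 reactions of the class, the median shift of a reaction energy is 3.2 kcal/mol in size, the median change of a difference 0.5 kcal/mol; eight in ten differences change by 0.9 kcal/mol or less; ranking is possible in the gas phase for 269 pairs: in the conductor-like model of acetonitrile the ranking comes out the same in 258, opposite in none, too close to call in 11; that count includes this pair.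

Looking ahead to the next pair of this class, take the difference as it stands in the gas phase and use that value in the conductor-like model of acetonitrile: eight pairs out of ten stay within 0.9 kcal/mol; of the 269 ranked pairs the ranking survives in 258; single reaction energies are shifted at least twice as much, 3.2 kcal/mol against 0.5 kcal/mol in the median; the counts compare one setting with the other and give no verdict on the continuum model.

For this pair the rule is off by 0.4 kcal/mol, a miss within the 0.9 kcal/mol that covers eight pairs in ten; the methoxy member stays the lower member, in the gas phase and in the conductor-like model of acetonitrile.

How often such an estimate holds was counted on some computed cases of the class; for further cases it may hold less often.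

Oxidised sulfur needs a larger basis than def2-SVP. On the same geometries the more reliable ωB97M-V/def2-TZVP gives gas-phase reaction energies of +14.5 kcal/mol for the methoxy member and +19.8 kcal/mol for the methoxymethyl member.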